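In `CC[C@:4]1(c2ccccn2)[CH2:3][C:9](=O)[O:5]1>>CC[C:4](c1ccccn1)=[O:5].O=[C:9]=[CH2:3]`, what becomes of the bonds C3-C4, O5-C9, C3-C9 and C4-O5, and what does the barrier of this step come to?

As drawn, from left to right, this step is a [2+2] cycloreversion of a beta-lactone to a ketene and a carbonyl compound.

Two bonds break, C3-C4 and O5-C9, and the other two, C3-C9 and C4-O5, each rise to a double bond. The reactant `CC[C@:4]1(c2ccccn2)[CH2:3][C:9](=O)[O:5]1` is one molecule with a four-membered ring, whose atoms run C4, C3, C9, O5 and back to C4. All four ring bonds are therefore the four bonds named in the question.

C4 carries no hydrogen. Beyond its two ring neighbours, C3 and O5, it bears an ethyl group and a pyridine ring, joined through the ring carbon next to the pyridine nitrogen. C4 is the one stereocentre of the molecule as drawn. C3 is a methylene group between C4 and C9, with two hydrogens and no other substituent. C9 is the carbonyl carbon of the lactone: it is bonded to C3, to the ring oxygen O5 and, by a double bond, to an oxygen outside the ring that carries no label. O5 has C4 and C9 as its two neighbours. The ethyl group, the pyridine ring and the unlabelled oxygen stand outside the four bonds that change.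

The one molecule gives two. In `CC[C:4](=[O:5])c1ccccn1`, O5 is the carbonyl oxygen of a ketone at C4, which now has three neighbours: O5, the ethyl group and the pyridine ring. In `[CH2:3]=[C:9]=O`, C3 is a methylene end double-bonded to C9, and C9 bears a double bond on each side, one to C3 and one to its unlabelled oxygen.

Both barriers count from the reactant at its lowest located minimum, at B3LYP-D3(BJ)/def2-SVP, with geometries and harmonic frequencies of that level, as an ideal gas at 298.15 K and 1 atm; in this class one molecule passes through the saddle point. From electronic to Gibbs free energy a barrier adds three changes: zero-point energy, thermal enthalpy, and entropy times minus the temperature. A correction of -2.9 kcal/mol leads from 48.3 kcal/mol in electronic energy to 45.4 kcal/mol in free energy. One molecule keeps its translation and nearly all its rotation: the entropy term alone comes to -0.6 kcal/mol. Over 166 counted reactions of the class: a median of -3.4 kcal/mol, -4.2 kcal/mol to -2.7 kcal/mol for four in five; here it lies inside that range. A margin of 0.8 kcal/mol around the electronic barrier less 3.4 kcal/mol took in at least four in five of these reactions: keep it for a further reaction. Here: 48.3 kcal/mol less 3.4 kcal/mol leaves 44.9 kcal/mol, against 45.4 kcal/mol computed: 0.5 kcal/mol apart, inside the margin. With the geometries unchanged, a better level, ωB97M-V/def2-TZVP, gives this step an electronic barrier of 55.6 kcal/mol.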